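`Cl[C:8]#[N+:5][O-:7].CCS(=O)(=O)[C:6]#[N:4]>>CCS(=O)(=O)[c:6]1[o:7][n:5][c:8](Cl)[n:4]1`

`[CH:8]#[N+:5][O-:7].CCS(=O)(=O)[C:6]#[N:4]>>CCS(=O)(=O)[c:6]1[o:7][n:5][cH:8][n:4]1`

Taken from left to right as drawn, the one reaction is a 1,3-dipolar cycloaddition of a nitrile oxide to a cyano group and so is the other.

A single group separates the two reactions: the substituent on C8 is a chlorine atom in the chloro member and a hydrogen atom in the hydrogen member. The left-hand side of each reaction holds two separate molecules. One is the nitrile oxide, an open chain in which C8 is triply bonded to N5 and N5 is bonded to O7, with a formal positive charge on N5 and a formal negative charge on O7. The other carries an ethylsulfonyl group on C6, and C6 is triply bonded to N4. The right-hand side of each reaction holds one molecule, a five-membered ring that runs through C6, O7, N5, C8 and N4, with no formal charges. Two bonds stand on the right-hand side that the left-hand side lacks: C8-N4 and O7-C6, both new bonds between the two molecules. The triple bonds C8-N5 and N4-C6 of the left-hand side are gone: each of these atom pairs is joined by a ring bond on the right-hand side. The changed group is attached directly to C8, an atom whose bonds change: at the end of the open chain on the left-hand side, and on the ring between N5 and N4 on the right-hand side.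

The reaction energies compared are electronic ones, from the single level B3LYP-D3(BJ)/def2-SVP; for both members the reaction energy is taken between the separate, relaxed molecules of the two sides, right-hand side less left-hand side; reaction energies are ranked with their signs, the more negative being the lower, and not ranked at 1.0 kcal/mol or less apart; the structures of reactants and products were optimised once, in the gas phase, and both media use them. In the gas phase the chloro member shows a reaction energy of -65.7 kcal/mol, the hydrogen member one of -58.1 kcal/mol; the chloro member's reaction energy is the lower of the two, by 7.6 kcal/mol. The chloro member's reaction energy in a conductor-like polarizable continuum model of acetonitrile amounts to -62.7 kcal/mol, the hydrogen member's to -55.1 kcal/mol: the chloro member is lower in reaction energy by 7.6 kcal/mol. The difference, the hydrogen member's reaction energy less the chloro member's, is what a formal exchange would cost or give: the hydrogen member's reaction forwards together with the chloro member's backwards. The chloro member's reaction energy shifts by +3.0 kcal/mol between the gas phase and the conductor-like model of acetonitrile; the hydrogen member's shifts by +3.0 kcal/mol: the difference stays at +7.6 kcal/mol, the same to the tenth. The count for this class covers 60 pairs built from 45 reactions: the median sizes are 3.8 kcal/mol for the shift of a reaction energy and 0.8 kcal/mol for the change of a difference; in eight pairs out of ten the change stays at 1.1 kcal/mol or less; ranking is possible in the gas phase for 39 pairs: in the conductor-like model of acetonitrile the ranking comes out the same in 35, opposite in none, too close to call in 4; this pair is part of that count. If the pair is a new one of this class, carry the difference in the gas phase over unchanged; eight times out of ten the difference in the conductor-like model of acetonitrile lies within 1.1 kcal/mol of that; of the 39 ranked pairs the ranking survives in 35; single reaction energies are shifted at least twice as much, 3.8 kcal/mol against 0.8 kcal/mol in the median; the 1.1 kcal/mol reflects how the differences scatter, not how accurate the continuum model is. The rule holds exactly here: the difference is the same to the tenth at both settings; the chloro member stays the lower member, in the gas phase and in the conductor-like model of acetonitrile.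

How often such an estimate holds was counted on some computed cases of the class; for further cases it may hold less often.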